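Which groups sit on or next to the reacting atoms? You can read them straight off the drawing: `C[C@@H:5]1[S:6][CH:1]=[C:3]1c1ccncc1>>C/[CH:5]=[C:3](\c1ccncc1)[CH:1]=[S:6]`. The step drawn here, read from left to right, is a four-electron ring opening of a 2H-thiete. Now take the left side atom by atom. Four atoms make up its sulfur ring: S6, C1, C3 and C5. C5 is the one saturated ring carbon, a stereocentre that carries a methyl group and a hydrogen and is bonded to S6 and C3. Next to it stands C3, which carries a pyridine ring, joined through the carbon opposite the ring nitrogen. C1 carries a single hydrogen, is bonded to S6 and shares the ring's double bond with C3. Which bond has to go? S6-C5 breaks, and the ring opens. And what is new on the right? C1-C3 drops to a single bond, C3-C5 rises to a double bond and S6-C1 rises to a double bond. S6 is now a terminal sulfur, bonded to C1 alone, and the drawing places the methyl group on C5 on the same side of the new C3-C5 double bond as the pyridine ring. One level throughout, B3LYP-D3(BJ)/def2-SVP, geometries and harmonic frequencies included; 298.15 K, an ideal gas at 1 atm; in this class one molecule passes through the saddle point; each barrier is taken from the reactant at its lowest located minimum. To the electronic barrier are added the changes in zero-point energy and thermal enthalpy and the entropy term, which is minus the temperature times the change in entropy. This step shows 22.5 kcal/mol as electronic barrier and 21.2 kcal/mol in free energy, hence a correction of -1.3 kcal/mol. The corrections of 106 counted steps of the class have a median of -1.2 kcal/mol; four fifths lie from -1.9 kcal/mol to -0.5 kcal/mol; the step told here lies inside that range. The class's lesson for a further step: electronic barrier less 1.2 kcal/mol for the barrier in free energy; a margin of 0.7 kcal/mol covered at least four in five counted steps. Applied here the rule yields 21.3 kcal/mol, the calculation 21.2 kcal/mol; that leaves 0.1 kcal/mol, which is inside the margin.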